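What do you see on the reacting atoms? In `C[C:6](Cl)=[C:7]=O`, C6 carries a methyl group and a chlorine, and it is double-bonded to C7, which carries the carbonyl oxygen. In `BrC=[C:3]=[O:1]`, C3 is double-bonded to O1 on one side and, on the other, to a carbon bearing bromine. What must change? C6-C3 forms and C7-O1 forms. The product `C[C@]1(Cl)C(=O)O/C1=C/Br` holds a four-membered ring with a carbonyl group and an exocyclic carbon bearing bromine.

The step drawn here, read from left to right, is a [2+2] cycloaddition of two ketenes to a 4-alkylidene beta-lactone (the diketene type).

What would you expect from these structures alone? The forecaster reasoned that two pi bonds are given up on the way to a four-membered ring. It reasoned that C6 becomes a quaternary centre bearing methyl and chlorine. Halogens on both ketenes were expected to slow the addition. The gas phase would offer no solvent help to a polarized transition state. The forecaster judged all of this to count against an easy addition. The forecaster expected a clear release of energy overall. Two weak pi bonds would be replaced by two new single bonds and an ester-type carbonyl. It thought the four-membered ring and the groups around it would temper that gain.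

Now to the calculation. For everything below, barriers are counted from the separated molecules; unless something else is named they are given in electronic energy, in the gas phase, at ωB97M-V/def2-TZVP//B3LYP-D3(BJ)/def2-SVP. The calculation finds a barrier in electronic energy above the separated molecules at ωB97M-V/def2-TZVP//B3LYP-D3(BJ)/def2-SVP in the gas phase that comes to 18.4 kcal/mol. On the height of the climb, the blind forecast of 30.0 kcal/mol for the barrier in electronic energy above the separated molecules at ωB97M-V/def2-TZVP//B3LYP-D3(BJ)/def2-SVP in the gas phase lies 11.6 kcal/mol over the calculated value.

And the whole step? Across it you get a reaction energy of -38.1 kcal/mol in electronic energy between the separate, relaxed molecules of the two sides at ωB97M-V/def2-TZVP//B3LYP-D3(BJ)/def2-SVP in the gas phase. The blind forecast of -18.0 kcal/mol for the reaction energy in electronic energy between the separate, relaxed molecules of the two sides at ωB97M-V/def2-TZVP//B3LYP-D3(BJ)/def2-SVP in the gas phase lies 20.1 kcal/mol over the calculated value.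

Is the separated pair your only possible starting point? Move the zero to the complex of the two partners, and you get a barrier in electronic energy above the complex of the two partners at ωB97M-V/def2-TZVP//B3LYP-D3(BJ)/def2-SVP in the gas phase that comes to 21.6 kcal/mol. How far apart do the two zeros lie? Counted from the complex of the two partners the barrier in electronic energy at B3LYP-D3(BJ)/def2-SVP in the gas phase is 4.9 kcal/mol higher than counted from the separated molecules. Keep basis-set superposition in mind: with a double-zeta basis, partners that sit close use each other's basis functions, so the complex and the saddle point both come out a few kcal/mol too low relative to the separated molecules.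

Now leave the structures alone and change only the method. Keeping the structures of the saddle point and of the minima on both sides as B3LYP-D3(BJ)/def2-SVP gave them, the barrier in electronic energy above the separated molecules in the gas phase is 15.9 kcal/mol at B3LYP-D3(BJ)/def2-SVP, 22.6 kcal/mol at B3LYP/6-31G(d), 15.4 kcal/mol at B3LYP-D3(BJ)/6-31G(d), 17.3 kcal/mol at M06-2X/6-31G(d) and 18.4 kcal/mol at ωB97M-V/def2-TZVP. Take each method in turn against the one that supplied the geometries. To begin, going from B3LYP-D3(BJ)/def2-SVP to B3LYP/6-31G(d)//B3LYP-D3(BJ)/def2-SVP, in electronic energy in the gas phase, raises the barrier, counted from the separated molecules, by 6.7 kcal/mol. Next, going from B3LYP-D3(BJ)/def2-SVP to B3LYP-D3(BJ)/6-31G(d)//B3LYP-D3(BJ)/def2-SVP, in electronic energy in the gas phase, moves the barrier, counted from the separated molecules, by 0.4 kcal/mol, which counts as about the same. For the third, going from B3LYP-D3(BJ)/def2-SVP to M06-2X/6-31G(d)//B3LYP-D3(BJ)/def2-SVP, in electronic energy in the gas phase, raises the barrier, counted from the separated molecules, by 1.5 kcal/mol.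

What about a surrounding medium? Going from the gas phase to a conductor-like polarizable continuum model of acetonitrile at B3LYP-D3(BJ)/def2-SVP, in electronic energy, lowers the barrier, counted from the separated molecules, by 1.5 kcal/mol. Alongside it, going from the gas phase to the SMD (solvation model based on density) continuum model of acetonitrile at B3LYP-D3(BJ)/def2-SVP, in electronic energy, lowers the barrier, counted from the separated molecules, by 1.6 kcal/mol. Then, going from the gas phase to a conductor-like polarizable continuum model of toluene at B3LYP-D3(BJ)/def2-SVP, in electronic energy, moves the barrier, counted from the separated molecules, by 0.8 kcal/mol, which counts as about the same. Finally, going from the gas phase to the SMD (solvation model based on density) continuum model of toluene at B3LYP-D3(BJ)/def2-SVP, in electronic energy, moves the barrier, counted from the separated molecules, by 0.4 kcal/mol, which counts as about the same.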